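Start with what is drawn. The reactant `[C:9](#[C:6][NH2:4])[CH:1]=[CH2:2]` is a short chain: an amino group, N4, sits on alkyne carbon C6, the other alkyne carbon C9 carries a vinyl group, and that vinyl group is C1 joined to the terminal methylene C2. The product `[C:9]1([C-:6]=[NH2+:4])=[CH:1][CH2:2]1` keeps every atom and every hydrogen where it was.

The one new bond is C2-C9, which forms between the methylene end and the alkyne carbon two atoms away. C1 already links these two atoms, so a ring closes. At the saddle point the reacting atoms C1, C2 and C9 form a ring of three atoms. The other bonds of the chain rearrange around this closure. C1-C2 drops to a single bond. C1-C9 rises to a double bond. C6-C9 is drawn triple in the reactant and single in the product. N4-C6 rises to a double bond, which leaves a formal positive charge on N4 and a formal negative charge on C6, where the reactant is drawn with no charges at all.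

How high is the climb to such a closure, and where does the product lie against the reactant? A word on bookkeeping comes before any energy: what follows is electronic energy at B3LYP-D3(BJ)/def2-SVP in the gas phase wherever nothing else is named, with each barrier counted from the minimum at the reactant end of the path. For the climb the calculation gives a barrier of 52.5 kcal/mol in electronic energy above the minimum at the reactant end of the path at B3LYP-D3(BJ)/def2-SVP in the gas phase. For the product side it gives a reaction energy of 43.2 kcal/mol in electronic energy between the minima at the two ends of the path at B3LYP-D3(BJ)/def2-SVP in the gas phase.

A chemist who meets such a number in a paper wants to know one thing next. How much does it move when the level of theory is changed while the structures are kept?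

Take away the dispersion correction and the calculation gives a barrier of 52.7 kcal/mol in electronic energy above the minimum at the reactant end of the path at B3LYP/def2-SVP//B3LYP-D3(BJ)/def2-SVP in the gas phase, along with a reaction energy of 43.5 kcal/mol in electronic energy between the minima at the two ends of the path at B3LYP/def2-SVP//B3LYP-D3(BJ)/def2-SVP in the gas phase. Against the starting value, in electronic energy in the gas phase, the change from B3LYP-D3(BJ)/def2-SVP to B3LYP/def2-SVP//B3LYP-D3(BJ)/def2-SVP moves the barrier, counted from the minimum at the reactant end of the path, by 0.2 kcal/mol, which counts as about the same.

Next comes a level with another name, where the calculation gives a barrier of 55.4 kcal/mol in electronic energy above the minimum at the reactant end of the path at M06-2X/def2-TZVP//B3LYP-D3(BJ)/def2-SVP in the gas phase, and beside it a reaction energy of 42.7 kcal/mol in electronic energy between the minima at the two ends of the path at M06-2X/def2-TZVP//B3LYP-D3(BJ)/def2-SVP in the gas phase. By the calculation, in electronic energy in the gas phase, the change from B3LYP-D3(BJ)/def2-SVP to M06-2X/def2-TZVP//B3LYP-D3(BJ)/def2-SVP raises the barrier, counted from the minimum at the reactant end of the path, by 2.9 kcal/mol.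

One level remains, and here the calculation gives a barrier of 53.9 kcal/mol in electronic energy above the minimum at the reactant end of the path at ωB97M-V/def2-TZVP//B3LYP-D3(BJ)/def2-SVP in the gas phase, with a reaction energy of 41.8 kcal/mol in electronic energy between the minima at the two ends of the path at ωB97M-V/def2-TZVP//B3LYP-D3(BJ)/def2-SVP in the gas phase. By the calculation, in electronic energy in the gas phase, the change from B3LYP-D3(BJ)/def2-SVP to ωB97M-V/def2-TZVP//B3LYP-D3(BJ)/def2-SVP raises the barrier, counted from the minimum at the reactant end of the path, by 1.4 kcal/mol.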